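`C[C:9](=[O:6])[C:3](C1OCCO1)=[C:10]=[O:5].C[CH:4]=[O:8]>>C[C:9]1=[C:3](C2OCCO2)[C:10](=[O:5])[O:8][C@@H:4](C)[O:6]1`

`CC(C)[C:3]([C:9](C)=[O:6])=[C:10]=[O:5].C[CH:4]=[O:8]>>CC(C)[C:3]1=[C:9](C)[O:6][C@H:4](C)[O:8][C:10]1=[O:5]`

As drawn, from left to right, either reaction is a [4+2] cycloaddition of an alpha-oxoketene with a carbonyl compound to a 1,3-dioxin-4-one.

What stays the same in the 1,3-dioxolan-2-yl member and the isopropyl member is the reacting core. In each ketene, C3 is double-bonded to C10, C10 is double-bonded to O5, and C3 also carries an acetyl group, made up of C9 with its oxygen O6 and a methyl group. The partner in each case is acetaldehyde, with C4 as its carbonyl carbon and O8 as its oxygen. Two bonds form: O6-C4 and C10-O8. No bond breaks. C4-O8, O6-C9 and C3-C10 each drops to a single bond, and C9-C3 rises to a double bond. The one change is the group on C3. In the 1,3-dioxolan-2-yl member, that group is a saturated five-membered ring with two oxygens, attached through the carbon between them. In the isopropyl member, it is attached through a carbon bearing two methyl groups. C3 takes part in neither new bond, and it stands next to C10, which gains one. Each product is a six-membered ring with two ring oxygens, a ring carbonyl and a ring double bond. The changed group stays on that double bond.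

No structure is optimised anew for either level: the geometries are those of B3LYP-D3(BJ)/def2-SVP; every barrier below is an electronic energy in the gas phase; for either member a barrier is the height above the separated molecules; two barriers that lie 1.0 kcal/mol or less apart count as too close to call.

At M06-2X/def2-TZVP one finds a barrier of 7.8 kcal/mol for the 1,3-dioxolan-2-yl member and of 9.3 kcal/mol for the isopropyl member; between the two lies a gap of 1.5 kcal/mol, the 1,3-dioxolan-2-yl member being the lower.

The 1,3-dioxolan-2-yl member comes to a barrier of 6.8 kcal/mol at ωB97M-V/def2-TZVP, the isopropyl member to one of 7.4 kcal/mol, a gap of 0.6 kcal/mol: too close to call.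

The 1,3-dioxolan-2-yl member's barrier moves by -1.0 kcal/mol from M06-2X/def2-TZVP to ωB97M-V/def2-TZVP, the isopropyl member's by -1.9 kcal/mol; with its sign, as the isopropyl member's barrier less the 1,3-dioxolan-2-yl member's, the gap reads +1.5 kcal/mol and then +0.6 kcal/mol: a move of 0.9 kcal/mol.

Among 628 counted pairs that 377 reactions of the class form, the median size of a barrier's move is 1.3 kcal/mol, that of a gap's move 0.3 kcal/mol; 0.6 kcal/mol or less holds for eight of ten gaps; counted over the 302 pairs whose gap is called at M06-2X/def2-TZVP: the same order at ωB97M-V/def2-TZVP in 245, the other order in none, too close to call in 57; the count holds this pair too.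

As for a further pair of this class, the gap at ωB97M-V/def2-TZVP is estimated as the gap at M06-2X/def2-TZVP, plus or minus 0.6 kcal/mol in eight cases of ten; against a gap's 0.3 kcal/mol, a barrier's own median move is 1.3 kcal/mol: twice as much or more; how true either level is lies outside these numbers.

For this pair the gap's move is 0.9 kcal/mol: beyond the 0.6 kcal/mol of eight in ten; the order of the two is called at M06-2X/def2-TZVP and too close to call at ωB97M-V/def2-TZVP.

How often such an estimate holds was counted on some computed cases of the class; for further cases it may hold less often.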